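Student: For `O=[C:9]1[CH:1]=[CH:6][C@@H:8]1Oc1ccccc1>>O=[C:9]=[CH:1]/[CH:6]=[CH:8]/Oc1ccccc1`, which bonds have to be made and broken, and what barrier do I allow for on a step like it?

Tutor: Start from the labels and read across the arrow, one bond at a time. C9-C8 breaks, and it is the one bond on the list that breaks. C9-C1 rises to a double bond, C6-C8 rises to a double bond, and C1-C6 drops to a single bond. As drawn, from left to right, this step is an electrocyclic ring opening of a cyclobutenone to a vinylketene.

Look at the left-hand structure. It has a four-membered ring made of C9, C1, C6 and C8. C9 is the carbonyl carbon of that ring: it carries its oxygen by a double bond and is joined to C1 on one side and to C8 on the other. C1 and C6 share the ring's carbon-carbon double bond, and each bears one hydrogen. C8 is the saturated ring carbon and a stereocentre; it bears one hydrogen and the oxygen of a phenoxy group. C9-C1 and C6-C8 are already joined in the reactant, so the step makes no new link between atoms and gives these two pairs double bonds. Each of the four carbons keeps the hydrogen it has, and the phenoxy group stays on C8.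

In the right-hand structure the four-membered ring has opened to a chain. C9 is now the ketene carbon, with double bonds to its oxygen and to C1. The phenoxy group on C8 is drawn trans to C1 across C6-C8.

Geometries from B3LYP-D3(BJ)/def2-SVP; on them electronic energies in the gas phase, barriers from the reactant at its lowest located minimum. 24.8 kcal/mol at M06-2X/def2-TZVP, 25.5 kcal/mol at ωB97M-V/def2-TZVP: this step's barrier moves by +0.7 kcal/mol between the two. Its class, 578 steps computed alike, has a median of +0.8 kcal/mol for that change, with eight of ten from +0.4 kcal/mol to +1.2 kcal/mol: this step lies inside that span. For a next step of this class computed alike: add the class's median to the barrier at M06-2X/def2-TZVP and allow for 0.4 kcal/mol: so near the sum came to the barrier at ωB97M-V/def2-TZVP in eight of ten or more of these steps. On this step itself 24.8 kcal/mol with the median added gives 25.6 kcal/mol, 0.1 kcal/mol from the 25.5 kcal/mol at ωB97M-V/def2-TZVP: within that allowance.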